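`[Pd+:3]<-1<-2(<-[CH2:6]=[CH2:5]1)([c:2]1c(cn[nH]c1=O)N1CCN(C[C@H]3CC[C@H](C)CC3)C(=O)C1)<-[P:1](CC[P:4]2(C(C)C)C(C)C)(C(C)C)C(C)C`

A pyridazinone ring is bound to Pd3 through C2, the ring carbon between the carbonyl carbon and the carbon bearing a piperazinone ring, and ethene sits on the same metal through C5 and C6: `[Pd+:3]<-1<-2(<-[CH2:6]=[CH2:5]1)([c:2]1c(cn[nH]c1=O)N1CCN(C[C@H]3CC[C@H](C)CC3)C(=O)C1)<-[P:1](CC[P:4]2(C(C)C)C(C)C)(C(C)C)C(C)C>>[Pd+:3]1<-2(<-[P:1](C(C)C)(CC[P:4]2(C(C)C)C(C)C)C(C)C)<-[c:2]2(c(cn[nH]c2=O)N2CC(=O)N(CC2)C[C@H]2CC[C@@H](CC2)C)[CH2:5][CH2:6]1`. The amide nitrogen of the piperazinone ring carries a methylene group joined to a methylcyclohexane ring. What happens here is an insertion of an alkene into a bond between cationic palladium and an aryl carbon. An arrow in the drawing shows a ligand atom that lends electrons to the metal, and arrows from neighbouring carbons stand for one side-on hold. Both energies and geometries were produced by OrbMol v2, which is a neural network potential. The ligands on Pd3 at the start include bis(diisopropylphosphino)ethane. The ethane chain joins P1 and P4, and each of these phosphorus atoms bears isopropyl groups. The complex carries one positive charge overall, with no counterion. In the drawing C2-C5 forms while Pd3-C5 breaks and Pd3-C2 loosens. The end form carries C5 and C6 as a chain from C2 to Pd3.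

The drawing leaves several matters open. Must ethene turn on the metal before it meets C2? The alkene starts near the plane of the other ligands, so no turn from an upright form is in the barrier. Which atoms lie opposite each other on Pd3? On Pd3, C2 lies opposite P1 at the start and C6 opposite P4 at the end, and no rearranged form was examined. Does C2 leave the metal once the new bond exists? At the end C2 still fills a site on Pd3, and the drawing gives this looser hold as an arrow.

How far has the new bond formed at the saddle point? At the saddle point C2-C5 measures 2.06 Å; it is 2.81 Å at the start and 1.53 Å at the end. How does the metal let go of C5? Pd3-C5 moves from 2.35 Å at the start to 2.44 Å at the saddle and to 2.70 Å at the end. Pd3-C2 goes from 2.09 Å at the start to 2.14 Å in the transition structure. What happens to the bond between the ethene carbons? At the saddle point C6-C5 stands at 1.41 Å; it is 1.35 Å at the start and 1.53 Å at the end. How does the hold on C6 develop? Pd3-C6 moves from 2.15 Å at the saddle point to 2.06 Å at the end. How do the phosphorus atoms respond? Pd3-P1 stands at 2.29 Å at the saddle, against 2.34 Å at the start and 2.24 Å at the end. Pd3-P4 is 2.29 Å at the start, 2.32 Å in the transition state and 2.39 Å at the end. What does the passage cost in energy? OrbMol v2 imitates ωB97M-V/def2-TZVPD; a small network taught at this level on similar steps corrected its electronic energies. At the start the angle C2-Pd3-C6 is 106°, at the saddle point 88°. Barriers are counted from the starting form, in gas-phase electronic energy. The step has an 8.2 kcal/mol barrier. The path started from one initial conformer. The second minimum sits 11.8 kcal/mol below the first.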